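`CC(C)/[CH:8]=[S+:7]/[O-:3].C[C:9]#[C:6]Br>>CC(C)[C@@H:8]1[S:7][O:3][C:9](C)=[C:6]1Br`

`N#CC/[CH:8]=[S+:7]/[O-:3].C[C:9]#[C:6]Br>>C[C:9]1=[C:6](Br)[C@H:8](CC#N)[S:7][O:3]1`

One class holds both reactions shown: taken from left to right as drawn, either one is a 1,3-dipolar cycloaddition of a sulfine (a thiocarbonyl oxide) to an alkyne.

The single change between the two structures is the group on C8: an isopropyl group in the isopropyl member, a cyanomethyl group in the cyanomethyl member. On the left-hand side of each reaction stand two separate molecules. One is the sulfine, in which C8 is doubly bonded to S7 and S7 carries O3, drawn with a positive charge on S7 and a negative charge on O3. The other is the alkyne, with C6 and C9 joined by a triple bond, bromine on C6 and a methyl group on C9. On the right-hand side stands one neutral molecule, a ring of five atoms running C8, S7, O3, C9, C6. It has two bonds that the left-hand side lacks: C8-C6 and O3-C9 form, in both members alike. No link between two atoms is gone. C8-S7 drops to a single bond, and C6-C9, a triple bond on the left, is a double bond in the ring. The changed group stands on C8 itself on both sides, an atom whose bonds change.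

The same structures, optimised at B3LYP-D3(BJ)/def2-SVP, are used for both kinds of energy, and the harmonic frequencies come from that level; a difference of 1.0 kcal/mol or less is too close to call; above that, the lower reaction energy is the more negative or less positive one; a reaction energy is, for both members, the difference between the separate, relaxed molecules of the two sides, left-hand side subtracted from right-hand side; what is compared throughout is the reaction energy at B3LYP-D3(BJ)/def2-SVP in the gas phase; in the zero-point-corrected energy each molecule's electronic energy is raised by the zero-point energy of its harmonic vibrations.

In electronic energy the reaction energy of the isopropyl member is -71.9 kcal/mol and that of the cyanomethyl member -73.7 kcal/mol: the cyanomethyl member is lower in reaction energy by 1.8 kcal/mol.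

The reaction energies in the zero-point-corrected energy are -67.9 kcal/mol (the isopropyl member) and -69.7 kcal/mol (the cyanomethyl member): a difference of 1.8 kcal/mol, and the cyanomethyl member lies lower.

On paper, the cyanomethyl member's reaction forwards and the isopropyl member's backwards add up to an exchange, whose energy is the cyanomethyl member's reaction energy less the isopropyl member's.

As the kind of energy changes, the isopropyl member's reaction energy shifts by +4.0 kcal/mol, the cyanomethyl member's by +4.0 kcal/mol: the difference stays at -1.8 kcal/mol, the same to the tenth.

From 500 reactions of this class 617 pairs were formed and counted: the median shift of a reaction energy is 4.3 kcal/mol in size, the median change of a difference 0.2 kcal/mol; eight in ten differences change by 0.3 kcal/mol or less; of 470 pairs with a lower member in electronic energy, that member is still the lower in the zero-point-corrected energy in 456, the other one in none, and the call is too close in 14; this pair was itself counted for the class.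

If a further pair from the class is to be judged, estimate the difference in the zero-point-corrected energy by the one in electronic energy; eight times out of ten the two lie within 0.3 kcal/mol; of the 470 ranked pairs the ranking survives in 456; single reaction energies are shifted at least twice as much, 4.3 kcal/mol against 0.2 kcal/mol in the median; what is measured is the change of the kind of energy, not the error of the harmonic treatment.

The rule holds exactly here: the difference is the same to the tenth at both settings; and the cyanomethyl member keeps the lower reaction energy from electronic energy to the zero-point-corrected energy.

How often such an estimate holds was counted on some computed cases of the class; for further cases it may hold less often.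

The def2-SVP basis is too small for the bonds of oxidised sulfur. The electronic reaction energies are better taken from ωB97M-V/def2-TZVP, which on the same geometries gives -59.8 kcal/mol for the isopropyl member and -62.0 kcal/mol for the cyanomethyl member.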